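Student: In this rearrangement the formyl group seems to hop from carbon to oxygen, so what does the molecule look like on the way across?

Tutor: Begin at the reactant end, where every bond is still as drawn. The reactant is `C[C@@H:8]([CH:3]=O)[C:9](N)=[O:7]`. C8 is the carbon in the middle: it carries a methyl group, a hydrogen, the formyl carbon C3 and the amide carbon C9. C9 in turn carries the amino group and is doubly bonded to O7. The product is `C/[CH:8]=[C:9](/N)[O:7][CH:3]=O`. There C3 is bonded to O7, and C8 carries only the methyl group, a hydrogen and C9.

Reading one drawing against the other gives the list of changes. C3-O7 forms. C8-C3 breaks. C8-C9 rises to a double bond, and C9-O7 drops to a single bond. The formyl group keeps its own oxygen and its hydrogen throughout. The atoms that take part are C3, C8, C9 and O7, and they close a ring of four atoms at the transition state.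

That leaves several things open. Where on the path does the transition state lie? How long are C3-O7 and C8-C3 there, and what are their bond orders? How high is the barrier? And where do the atoms stand at the product end?

Two conventions are needed for the answers. For the bonding, the bond orders are of Wiberg's kind, in the IAO basis and the charges are IAO charges. For the energies, energies are given in electronic energy at B3LYP-D3(BJ)/def2-SVP in the gas phase, unless something else is named, and a barrier is counted from the minimum at the reactant end of the path.

Now walk toward the top of the path and keep your eye on C3, the atom that changes partners. It has O7 on one side and C8 on the other, and the two distances to it are the ones to read. The calculation finds that 48% into the stretch of the path in which the bonds change, the electronic energy at B3LYP-D3(BJ)/def2-SVP in the gas phase stands at 47.6 kcal/mol above the minimum at the reactant end of the path; C3-O7 is 1.65 Å long (bond order 0.59), C8-C3 is 2.07 Å long (0.42). As for the location of the saddle point, the transition state lies at 48% of the stretch of the path in which the bonds change. On the balance between the two bonds to C3, at the transition state, C8-C3 and C3-O7 are about equally far along. Each of them can also be followed by its own midpoint: C3-O7 reaches half of its change at 44% of the stretch of the path in which the bonds change, and C8-C3 reaches half of its change at 44% of that stretch. For the course as a whole, along the path the bonds change in one stage.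

Student: So how high is the top of the path?

Tutor: For the path itself the calculation gives a barrier of 47.6 kcal/mol in electronic energy above the minimum at the reactant end of the path at B3LYP-D3(BJ)/def2-SVP in the gas phase. A second treatment of the energy on the same geometries yields a barrier of 49.2 kcal/mol in electronic energy above the minimum at the reactant end of the path at ωB97M-V/def2-TZVP//B3LYP-D3(BJ)/def2-SVP in the gas phase.

Student: And beyond the top?

Tutor: Go on to the product end and look at the same two distances again. The question now is what remains of the link from C8 to the formyl carbon, and what the link from O7 to it has become. It is also worth noting where the energy stands relative to the starting minimum. According to the calculation, 98% into the stretch of the path in which the bonds change, the electronic energy at B3LYP-D3(BJ)/def2-SVP in the gas phase stands at 27.3 kcal/mol above the minimum at the reactant end of the path; C3-O7 is 1.39 Å long (bond order 0.96), C8-C3 is 2.67 Å long (0.04).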